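Look at what sits on the reacting atoms in `CC(C)C/[CH:1]=[CH:5]/[CH2:8][N:9]=[N+:2]=[N-:7]>>CC(C)C[C@@H:1]([CH:5]=[CH2:8])[N:7]=[N+:2]=[N-:9]`. Start on the left of the arrow. C8 is a methylene carbon, and it carries the azide group through N9. Next to it stands C5, which bears one hydrogen and is joined to C8 by a single bond. C5 and C1 share the double bond of the chain. C1 bears one hydrogen and the isobutyl group, whose branch point lies one carbon away from C1. The azide is a chain of three nitrogens: N9 on the carbon, N2 in the middle with the formal plus charge, N7 at the free end with the formal minus charge.

Now go to the right of the arrow. The same three nitrogens are there with their ends swapped: N7 sits on C1, and N9 is the free end, now with the formal minus charge. C1 has become a stereocentre, carrying hydrogen, the isobutyl group, the azide and C5. C8 is a terminal methylene, doubly bonded to C5.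

So you can read the changes straight off the drawing. N7-C1 forms and N9-C8 breaks. C5-C1 drops to a single bond, and C8-C5 rises to a double bond.

The step drawn here, read from left to right, is a [3,3]-sigmatropic shift of an allylic azide (Winstein rearrangement).

You need two conventions for what comes next. Energies are given in electronic energy at B3LYP-D3(BJ)/def2-SVP in the gas phase, unless something else is named, and a barrier is counted from the minimum at the reactant end of the path. Bond orders are Wiberg bond orders in the IAO basis and charges are IAO charges.

Put your finger on N7-C1 and N9-C8, and walk along the path with me. 24% into the stretch of the path in which the bonds change, the electronic energy at B3LYP-D3(BJ)/def2-SVP in the gas phase stands at 16.4 kcal/mol above the minimum at the reactant end of the path; N7-C1 is 2.38 Å long (bond order 0.12), N9-C8 is 1.72 Å long (0.73).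

Where does the transition state lie? The transition state comes at 52% of the stretch of the path in which the bonds change.

How high is that saddle point? The calculation gives a 23.9 kcal/mol barrier in electronic energy above the minimum at the reactant end of the path at B3LYP-D3(BJ)/def2-SVP in the gas phase. Beside it stands a 26.4 kcal/mol barrier in electronic energy above the minimum at the reactant end of the path at ωB97M-V/def2-TZVP//B3LYP-D3(BJ)/def2-SVP in the gas phase.

How far have the bond changes come there? Judged by how far the bond changes have come at the transition state, 51% on average (under 40% early, over 60% late), the transition state is central; the per cent of the stretch says where it lies on the way, which is another measure. The path runs in one stage.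

Now return to N7-C1 and N9-C8 at that same spot. 52% into the stretch of the path in which the bonds change, the electronic energy at B3LYP-D3(BJ)/def2-SVP in the gas phase stands at 23.9 kcal/mol above the minimum at the reactant end of the path; N7-C1 is 2.11 Å long (bond order 0.35), N9-C8 is 2.13 Å long (0.35).

At 52% of that stretch the path is not yet at its end: the energy there lies 21.8 kcal/mol above the minimum at the product end of the path. For the whole step you have a reaction energy in electronic energy between the minima at the two ends of the path at B3LYP-D3(BJ)/def2-SVP in the gas phase that comes to 2.1 kcal/mol.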